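On the drawing `FC(F)(F)[C:3](=[CH2:4])/[CH:8]=[CH:7]/CCC/[CH:2]=[CH:9]/C(F)(F)F>>FC(F)(F)[C:3]1=[CH:8][C@H:7]2CCC[C@@H:2]2[C@@H:9](C(F)(F)F)[CH2:4]1` a trifluoromethyl group sits on C3, inside the unit C4, C3, C8, C7, and a second one sits on C9, at one end of the alkene C2-C9. C4 is a bare methylene end. Three methylene groups tie C7 to C2. Two bonds form, C4-C9 and C7-C2, while C3-C8 rises to a double bond and C3-C4, C7-C8 and C2-C9 drop to single bonds. The product is a five-membered ring fused to a six-membered ring, and the path studied here has a trans ring fusion at its saddle point.

The step drawn here, read from left to right, is an intramolecular Diels-Alder reaction.

What should a chemist reading this drawing guess for the climb? The forecaster reasoned that the diene must twist into its s-cis geometry to react. It expected the trifluoromethyl group on C9 to make the dienophile reactive, and it expected the one on C3 to offset this slightly. The forecaster argued that the trans fusion should add some cost at the transition state, since the tether would have to span the forming bond in an extended way. For the overall step, the forecaster reasoned that trading two pi bonds for two sigma bonds should release plenty of energy. It expected the fused frame and the two trifluoromethyl groups to give some of that back, and it judged that the trans fusion would cost a bit more.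

Now for the numbers. Barriers are counted from the reactant at its lowest located minimum; unless something else is named they are given in electronic energy, in the gas phase, at ωB97M-V/def2-TZVP//B3LYP-D3(BJ)/def2-SVP.

On that footing the calculation puts the saddle point at a barrier of 24.9 kcal/mol in electronic energy above the reactant at its lowest located minimum at ωB97M-V/def2-TZVP//B3LYP-D3(BJ)/def2-SVP in the gas phase. The blind forecast of 28.0 kcal/mol for the barrier in electronic energy above the reactant at its lowest located minimum at ωB97M-V/def2-TZVP//B3LYP-D3(BJ)/def2-SVP in the gas phase came out 3.1 kcal/mol too high.

That bare electronic figure is only the first kind of energy a chemist can quote. The next kind carries the vibrations at their lowest level, and there we have a barrier of 25.4 kcal/mol in electronic energy with zero-point energy above the reactant at its lowest located minimum at ωB97M-V/def2-TZVP//B3LYP-D3(BJ)/def2-SVP in the gas phase.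

The enthalpy of activation is the heat that has to go in to bring a mole of reactant up to the saddle point at constant pressure. For this step that quantity appears as a barrier of 24.1 kcal/mol in enthalpy above the reactant at its lowest located minimum at ωB97M-V/def2-TZVP//B3LYP-D3(BJ)/def2-SVP in the gas phase.

Free energy is the kind closest to what a chemist plans a reaction around, and the harmonic treatment yields a barrier of 29.1 kcal/mol in free energy (harmonic, 1 atm) above the reactant at its lowest located minimum at ωB97M-V/def2-TZVP//B3LYP-D3(BJ)/def2-SVP in the gas phase. Seen as a shift, going from electronic energy to free energy (harmonic, 1 atm) at B3LYP-D3(BJ)/def2-SVP in the gas phase raises the barrier, counted from the reactant at its lowest located minimum, by 4.2 kcal/mol. Handling the low modes after Grimme leads to a barrier of 27.5 kcal/mol in free energy (low modes after Grimme, 1 atm) above the reactant at its lowest located minimum at ωB97M-V/def2-TZVP//B3LYP-D3(BJ)/def2-SVP in the gas phase. The other standard state yields a barrier of 29.1 kcal/mol in free energy (harmonic, 1 M) above the reactant at its lowest located minimum at ωB97M-V/def2-TZVP//B3LYP-D3(BJ)/def2-SVP in the gas phase and a barrier of 27.5 kcal/mol in free energy (low modes after Grimme, 1 M) above the reactant at its lowest located minimum at ωB97M-V/def2-TZVP//B3LYP-D3(BJ)/def2-SVP in the gas phase.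

Where does the count start? Everything so far starts from the reactant at its lowest located minimum. The minimum at the reactant end of the path is a starting point of its own, and from there the climb is a barrier of 23.0 kcal/mol in electronic energy above the minimum at the reactant end of the path at ωB97M-V/def2-TZVP//B3LYP-D3(BJ)/def2-SVP in the gas phase.

Last comes the product side of the step. The path ends with a reaction energy in electronic energy between the minima at the two ends of the path at ωB97M-V/def2-TZVP//B3LYP-D3(BJ)/def2-SVP in the gas phase that comes to -42.4 kcal/mol. The smaller basis gives a reaction energy in electronic energy between the minima at the two ends of the path at B3LYP-D3(BJ)/def2-SVP in the gas phase that comes to -38.4 kcal/mol. The relaxed molecules show a reaction energy in electronic energy between the separate, relaxed molecules of the two sides at ωB97M-V/def2-TZVP//B3LYP-D3(BJ)/def2-SVP in the gas phase that comes to -40.4 kcal/mol. The blind forecast of -35.0 kcal/mol for the reaction energy in electronic energy between the separate, relaxed molecules of the two sides at ωB97M-V/def2-TZVP//B3LYP-D3(BJ)/def2-SVP in the gas phase came out 5.4 kcal/mol too high.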